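Take the structures as drawn and read off what sits on the reacting atoms: `[Cl:1][C:9][Cl:5].CC(C)(c1cccc(F)c1)[C:6]#[CH:4]>>CC(C)(c1cccc(F)c1)[C:6]1=[CH:4][C@@:9]1([Cl:1])[Cl:5]`. The step drawn here, read from left to right, is an addition of a singlet carbene to an alkyne (a cyclopropene forms).

Now, what do you see at the carbene carbon? C9 carries the two chlorines, Cl1 and Cl5, and nothing else, so it has just two bonds as drawn. Turn to the alkyne, `[CH:4]#[C:6]C(C)(C)c1cccc(F)c1`. Its triple bond runs between C4 and C6, and the two ends of that bond carry different things. What is on C4? It is the terminal carbon, and it bears one hydrogen. And on C6? There you find a carbon with no hydrogen on it, carrying two methyl groups and an aromatic ring. That ring is a phenyl ring with one fluorine, placed meta to the point of attachment. So the neighbour of C6 is a carbon with four carbon neighbours of its own, C6 among them.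

Which bonds change? Two bonds form, C9-C4 and C9-C6, and both of them end on the carbene carbon. C4-C6 goes from the triple bond on the left to the double bond on the right. Nothing breaks as drawn. Cl1-C9 and C9-Cl5 are drawn as single bonds on both sides, and the hydrogen on C4 and the substituent on C6 are drawn in the same places on both sides.

Where does that leave you? Look at the product, `CC(C)([C:6]1=[CH:4][C:9]1([Cl:1])[Cl:5])c1cccc(F)c1`. It contains a three-membered ring with one double bond inside it. The members of that ring are C4, C6 and C9. C9 now has four bonds: to Cl1, to Cl5, to C4 and to C6. C4 carries its hydrogen, and C6 carries the carbon with the two methyl groups and the fluorinated phenyl ring. The double bond lies between those two carbons, and C9 is the ring carbon with the two chlorines. Every atom of both reactants stands in this one product.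

Energies are electronic, at B3LYP-D3(BJ)/def2-SVP in the gas phase, counted from the complex of the two partners; how far a bond has come means the share made of its change in Wiberg bond order between the path's two ends. This step's barrier is 3.5 kcal/mol and its reaction energy -67.6 kcal/mol. At the saddle point C9-C4 measures 2.61 Å (bond order 0.25) and C9-C6 measures 2.17 Å (bond order 0.27). The 83 steps of its class, computed alike, have a median of 25% for how far the two forming bonds have come at the saddle point, and eight of ten lie between 19% and 36%; here it is 25% on the mean: this step lies inside that span. Up to a reaction energy of -66.5 kcal/mol, their median, these steps make up the more downhill half, with saddle points at a median of 25%; the other half at 28%: in this class the bonds have come less far at the saddle points of the more downhill steps; this step is of the more downhill half. Three classes computed alike, in the order of their median reaction energies, each with that median and with the median of how far the bonds have come at its saddle points: this step's own class, 83 steps: -66.5 kcal/mol, 25%; 174 steps of the kind a 6 pi electrocyclic ring closure: -22.7 kcal/mol, 40%; 75 steps of the kind a 1,3-dipolar cycloaddition of nitrous oxide to an alkene: +0.9 kcal/mol, 42%. On a next step of this step's class allow for 11 points to either side of the class's median: eight of ten or more of its steps lie within that; less far the more downhill that next step is. At the more reliable ωB97M-V/def2-TZVP the median reaction energy for the 1,3-dipolar cycloaddition of nitrous oxide to an alkene would be about -5 kcal/mol in place of +0.9 kcal/mol, so over half of the steps counted for it are downhill, not uphill.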